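`CC(=O)C[C@:6]1([N:8](C)C)[N:3]=[N:9]1`

Two groups sit on C6 of the three-membered ring in `CC(=O)C[C@:6]1([N:8](C)C)[N:3]=[N:9]1>>CC(=O)C[C:6][N:8](C)C.[N:3]#[N:9]`: a dimethylamino group, attached through its nitrogen N8, and a methylene group whose other neighbour is the carbonyl carbon of a methyl ketone. As drawn, from left to right, this step is a loss of dinitrogen from a diazirine to a carbene.

The ring of the reactant holds three atoms, C6, N3 and N9, and a double bond joins N3 to N9. Each of these two nitrogens is bonded to C6 and to its nitrogen partner, and carries nothing further. C6 bears four bonds to heavy atoms and no hydrogen: to N3, to N9, to N8 and to the methylene carbon. N8 carries two methyl groups beside C6, and the reactant as drawn has no formal charge on any atom. The methylene carbon stands between C6 and the carbonyl group, whose atoms carry no labels; none of its bonds is on the list of those that change.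

Two bonds break in this step, C6-N3 and C6-N9, and as drawn no bond forms. One molecule gives two. N3 and N9 part from C6 as a molecule of dinitrogen, in which the bond between them is drawn as a triple bond. C6 now bears two groups, N8 and the methylene carbon, as the carbene centre of the second product, and the line between C6 and N8 is drawn single on both sides of the arrow.

In this class one molecule passes through the saddle point; level, geometries and harmonic frequencies: B3LYP-D3(BJ)/def2-SVP, gas phase; both barriers count from the reactant at its lowest located minimum. Added here is the change in zero-point energy, the energy that a molecule's vibrations keep even at absolute zero. The barrier goes from 16.5 kcal/mol in electronic energy to 14.9 kcal/mol with zero-point energy: by -1.6 kcal/mol. Four in five of 53 counted reactions of the class show a correction from -2.4 kcal/mol to -1.7 kcal/mol, median -2.0 kcal/mol. A margin of 0.4 kcal/mol around the electronic barrier less 2.0 kcal/mol took in at least four in five of these reactions: keep it for a further reaction. For this reaction the median correction gives 14.5 kcal/mol, the computed barrier 14.9 kcal/mol: a gap of 0.4 kcal/mol, inside the margin.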